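The forecaster could see the structures, the bonds that change, the level, the medium and what was asked. It could see no number from the calculation.

The reaction as drawn is `O[C@H]1[C@H]([C@H](OC(/C=C\c2cc(O)c(cc2)O)=O)C[C@:1]([O:6][C:8](=[O:2])C)([CH2:5]1)C(=O)OC)O>>C(=O)(/C=C\c1cc(c(O)cc1)O)O[C@H]1[C@H](O)[C@H](O)[CH:5]=[C:1](C1)C(=O)OC.C[C:8](=[O:6])[OH:2]`.

In the reactant, ring carbon C1 carries the methyl ester group and, through O6, an acetate group. C5 is the neighbouring ring carbon and carries H5. As drawn, O2-H5 forms, while C1-O6 and C5-H5 break. C8-O2 turns into a single bond, O6-C8 turns into a double bond and C1-C5 rises to a double bond in the ring.

The drawing shows a loss of acetic acid from an acetate.

How high should the barrier be? The forecaster reasoned that C1 was tertiary and that alkyl substitution should stabilise a developing cation there. It expected that to bring the barrier below that of an ordinary primary acetate. The forecaster expected the methyl ester group to take back part of this advantage, because the group should withdraw electrons and destabilise positive charge at C1. It expected some compensation from conjugation between the developing alkene and the ester group.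

What should the transition state look like? The forecaster expected C1-O6 to be stretched a great deal, with C1 gaining carbocation character. It expected a little less stretch than in a simple tertiary acetate, because the ester group should resist full ionisation. The forecaster expected H5 to be in mid-transfer between C5 and O2.

The neural network potential OrbMol v2 provided the energies and structures. The potential stands in for ωB97M-V with def2-TZVPD. Electronic energies were corrected by a small network taught on related steps at the potential's target DFT level. Barriers start from the reactant-side minimum, as gas-phase electronic energy.

The energy balance comes first: this step has a -0.2 kcal/mol reaction energy from start to end of the path, with the products still together as one complex. For the height of the saddle point, the calculation gives a barrier that comes to 47.6 kcal/mol. The blind forecast of 45.0 kcal/mol for the barrier proved 2.6 kcal/mol too low. A single starting conformer underlies the barrier.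

What do the bonds look like there? GFN2-xTB supplied the bond orders, of Wiberg's kind. The two carbon-oxygen bonds of the acetate group show C8-O2 with a bond order of 1.44 at the transition state and O6-C8 with a bond order of 1.45. In the ring, the computed structure has C1-C5 with a bond order of 1.34.

Then comes H5 on the ring, with C5-H5 measuring 1.09 Å at the path's start and C5-H5 at 1.29 Å in the transition structure. Beside these stands C5-H5 with a bond order of 0.47.

The leaving oxygen is the next question, with C1-O6 at 1.45 Å at the start of the path. Beside that stand C1-O6 with a bond order of 0.29 at the transition state and C1-O6 at 2.04 Å at the saddle. The guess of 2.20 Å for C1-O6 was 0.16 Å too long.

The last question concerns the oxygen that receives H5. The optimised structures have O2-H5 with a bond order of 0.34 and O2-H5 at 1.34 Å at the saddle. In the acetic acid of the products, the computation returns O2-H5 measuring 0.98 Å at the product end of the path. The blind guess of 1.30 Å for O2-H5 in the transition state ended up 0.04 Å too short. Zero-point energy is left out of the electronic energies, while a hydrogen moves in this step. The drawing leaves out a hydrogen bond from the former H5 to a carbonyl oxygen, present at the end.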